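The cyanomethyl member: `N#CC[C@@H:3]1[CH2:8][CH:4]=[N:9]1>>N#CC/[CH:3]=[N:9]/[CH:4]=[CH2:8]`. The 4-fluorophenyl member: `Fc1ccc([C@@H:3]2[CH2:8][CH:4]=[N:9]2)cc1>>Fc1ccc(/[CH:3]=[N:9]/[CH:4]=[CH2:8])cc1`. The two reactions shown share their class: either one, taken from left to right as drawn, is a four-electron ring opening of a 1-azetine.

Both left-hand sides hold the same four-membered ring of three carbon atoms and one nitrogen atom, and both right-hand sides hold an open chain in its place. On the left, the ring runs from C3 through C8 and C4 to N9 and back to C3, with the double bond between C4 and N9. On the right, the chain runs C3, N9, C4, C8, with C8 as its methylene end. The C8-C3 bond breaks, which opens the ring. C8-C4 rises to a double bond and N9-C3 rises to a double bond, while C4-N9 drops to a single bond. The one group that is changed is the substituent on C3: a cyanomethyl group in the cyanomethyl member, a 4-fluorophenyl group in the 4-fluorophenyl member. On the left-hand side it sits on a ring carbon, directly on an atom whose bonds change. On the right-hand side it sits on the same atom, now the carbon end of the N9-C3 double bond. In the cyanomethyl member a methylene carbon stands between C3 and the cyano group; in the 4-fluorophenyl member a benzene ring is bonded to C3, with fluorine para to that bond.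

Only the level changes; the reaction energies stay electronic and in the gas phase; lower means further towards the negative; at 1.0 kcal/mol or less apart, two reaction energies are too close to call; the same structures, those optimised at B3LYP-D3(BJ)/def2-SVP, are used at both levels; one definition serves both members: right-hand side less left-hand side, taken between the reactant and the product, each at its lowest located minimum. At M06-2X/def2-TZVP the cyanomethyl member shows a reaction energy of -5.3 kcal/mol, the 4-fluorophenyl member one of -12.0 kcal/mol: a difference of 6.7 kcal/mol, and the 4-fluorophenyl member lies lower. Taken at ωB97M-V/def2-TZVP, the reaction energy is -3.6 kcal/mol in the cyanomethyl member's case and -9.6 kcal/mol in the 4-fluorophenyl member's: a difference of 6.0 kcal/mol, and the 4-fluorophenyl member lies lower. Run the 4-fluorophenyl member's reaction forwards and the cyanomethyl member's backwards, on paper: the energy of that exchange is the 4-fluorophenyl member's reaction energy less the cyanomethyl member's. On going from M06-2X/def2-TZVP to ωB97M-V/def2-TZVP the reaction energy of the cyanomethyl member shifts by +1.7 kcal/mol, the one of the 4-fluorophenyl member by +2.4 kcal/mol; the difference reads -6.7 kcal/mol at M06-2X/def2-TZVP and -6.0 kcal/mol at ωB97M-V/def2-TZVP and so changes by 0.7 kcal/mol. From 336 reactions of this class 399 pairs were formed and counted: a pair's difference changes by a median of 0.2 kcal/mol, against 2.1 kcal/mol for a reaction energy alone, both as sizes; in eight pairs out of ten the change is 0.6 kcal/mol or less; ranking is possible at M06-2X/def2-TZVP for 296 pairs: at ωB97M-V/def2-TZVP the ranking comes out the same in 273, opposite in none, too close to call in 23; this pair was itself counted. In the case of one more pair from this class, estimate the difference at ωB97M-V/def2-TZVP by the one at M06-2X/def2-TZVP; eight times out of ten the two lie within 0.6 kcal/mol; in 273 of the 296 ranked pairs the lower member stays the same; the 0.2 kcal/mol of a difference compares with 2.1 kcal/mol for a reaction energy on its own: at least double; the accuracy of either level is not what these counts test. For this pair the rule is off by 0.7 kcal/mol, a miss outside the 0.6 kcal/mol that covers eight pairs in ten; the 4-fluorophenyl member stays the lower member, at M06-2X/def2-TZVP and at ωB97M-V/def2-TZVP.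

How often such an estimate holds was counted on some computed cases of the class; for further cases it may hold less often.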